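How can one saddle point carry several barriers, and which of them is the barrier of this step?

Start with the bonds in `COC(=O)[CH:1]=[N+:4]=[N-:9].COC(=O)[C:5]#[N:3]>>COC(=O)[C@H:1]1[N:4]=[N:9][N:3]=[C:5]1C(=O)OC`: C1-C5 and N9-N3 are the two that have to be made. None has to be broken outright. C1-N4 drops to a single bond, and C5-N3, drawn as a triple bond in the cyano group, becomes a double bond. Read around the product and you meet C1, N4, N9, N3 and C5 in a ring of five atoms, with an ester group on C1 and another on C5. As drawn, from left to right, this step is a 1,3-dipolar cycloaddition of a diazo compound to a nitrile.

Three questions are open. How high is the saddle point that joins these two molecules? From where is that height counted? How far does the number move when the same structures are treated at another level?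

First, a convention: unless something else is named, an energy here is an electronic energy at ωB97M-V/def2-TZVP on geometries from B3LYP-D3(BJ)/def2-SVP in the gas phase, and a barrier is counted from the separated molecules. For the two molecules starting apart, the calculation gives a barrier of 19.3 kcal/mol at ωB97M-V/def2-TZVP//B3LYP-D3(BJ)/def2-SVP in the gas phase, in electronic energy, above the separated molecules. That is one correct answer to your question, and others stand beside it.

This barrier is a difference between two energies. The top is the saddle point, which stays the same throughout. The bottom is where the count starts. The two partners also form a complex, a minimum of its own at the reactant end of the path. Starting from that minimum, the same saddle point carries a barrier of 25.9 kcal/mol at ωB97M-V/def2-TZVP//B3LYP-D3(BJ)/def2-SVP in the gas phase, in electronic energy, above the complex of the two partners.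

How wide is the gap between the two zeros at the level of the geometry itself? Counted from the complex of the two partners the barrier in electronic energy at B3LYP-D3(BJ)/def2-SVP in the gas phase is 9.3 kcal/mol higher than counted from the separated molecules. One caution: in a basis of this size each partner borrows the other's basis functions once the two are close, which lowers the complex and the transition state by a few kcal/mol against the separated molecules (basis-set superposition).

Now return to the separated molecules, keep the structures, and change the level alone. With the saddle point and the minima on both sides kept as optimised at B3LYP-D3(BJ)/def2-SVP, the barrier in electronic energy above the separated molecules in the gas phase comes to 15.6 kcal/mol at B3LYP-D3(BJ)/def2-SVP, 22.0 kcal/mol at M06-2X/def2-TZVP, 19.6 kcal/mol at ωB97X-D/6-311+G(d,p), 21.8 kcal/mol at ωB97X-D/def2-TZVP and 19.3 kcal/mol at ωB97M-V/def2-TZVP. Each of these differences can be read as a shift from the geometry's own level. Take one such shift: in electronic energy in the gas phase, the change from B3LYP-D3(BJ)/def2-SVP to ωB97X-D/6-311+G(d,p)//B3LYP-D3(BJ)/def2-SVP raises the barrier, counted from the separated molecules, by 4.0 kcal/mol. In a second case, in electronic energy in the gas phase, the change from B3LYP-D3(BJ)/def2-SVP to ωB97X-D/def2-TZVP//B3LYP-D3(BJ)/def2-SVP raises the barrier, counted from the separated molecules, by 6.2 kcal/mol. In a third, in electronic energy in the gas phase, the change from B3LYP-D3(BJ)/def2-SVP to M06-2X/def2-TZVP//B3LYP-D3(BJ)/def2-SVP raises the barrier, counted from the separated molecules, by 6.4 kcal/mol.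

That leaves the other end of the path, the closed ring. The step has a reaction energy of 2.5 kcal/mol at B3LYP-D3(BJ)/def2-SVP in the gas phase, in electronic energy, between the minima at the two ends of the path. The calculation finds a reaction energy of -4.3 kcal/mol at ωB97M-V/def2-TZVP//B3LYP-D3(BJ)/def2-SVP in the gas phase, in electronic energy, between the minima at the two ends of the path.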